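Methyl, amino and hydroxyl groups sit on or next to the reacting atoms of the step `C/[N:4]=[CH:3]/[N:8]=[C:6](/N)O>>C[N:4]1[C:6](N)(O)[N:8]=[CH:3]1`. A class means here the same pattern of bonds that form, break or change their order, between the same elements; its members are steps of two public data sets, computed anew. The reactant is an open chain in which the four reacting atoms run in the sequence N4, C3, N8, C6. At one end, N4 carries the methyl group and is joined to C3 by a double bond. C3 carries a single hydrogen atom and is joined to N8 by a single bond. N8 bears no hydrogen atom and no substituent, and a double bond joins it to C6. At the other end, C6 carries both the amino group and the hydroxyl group. N4 and C6 share no bond in the reactant, with C3 and N8 standing between them in the chain. In the step, the new bond C6-N4 forms between the two ends of the chain. C6-N8 drops to a single bond. C3-N4 drops to a single bond. C3-N8 rises to a double bond. No bond breaks, and no hydrogen atom changes its place. At the saddle point the reacting atoms form a ring of four atoms. The product holds a new four-membered ring with one double bond in it, C3-N8. In that ring N4 now bears the methyl group, C6 has four single bonds and bears the amino and hydroxyl groups, C3 bears its hydrogen atom, and N8 bears no substituent. Both barriers are electronic energies in the gas phase, counted from the minimum at the reactant end of the path, on geometries from B3LYP-D3(BJ)/def2-SVP. This step's barrier is 33.4 kcal/mol at M06-2X/def2-TZVP and 31.6 kcal/mol at ωB97M-V/def2-TZVP: it moves by -1.8 kcal/mol. Among the 33 steps of its class computed alike the median move is -1.9 kcal/mol; between -2.3 kcal/mol and -1.4 kcal/mol lie eight of ten: this step lies inside that span. In eight of ten or more of these steps the class's median, added to the barrier at M06-2X/def2-TZVP, gave the barrier at ωB97M-V/def2-TZVP to within 0.5 kcal/mol: on a next step of the class computed alike allow for that much. For this step the sum is 31.5 kcal/mol and the barrier at ωB97M-V/def2-TZVP 31.6 kcal/mol: 0.1 kcal/mol apart, within the allowance; taken as it is, the barrier at M06-2X/def2-TZVP misses that at ωB97M-V/def2-TZVP by 1.8 kcal/mol; this step is itself among the 33 steps counted.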